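Notes for later, on one step: `CC(C)[C:9]#[N+:3][O-:4].CCO[C:1]#[CH:7]>>CCO[c:1]1[o:4][n:3][c:9](C(C)C)[cH:7]1`. Start with the groups. C9 carries the isopropyl group and stands in a triple bond to N3 as drawn. N3 bears the positive formal charge, and O4 on N3 bears the negative one. On the other molecule, C1 carries the ethoxy group through its oxygen, C7 carries a hydrogen, and these two carbons are the ends of the triple bond. The carbon with the ethoxy group ends up bonded to O4, and the carbon with the hydrogen ends up bonded to C9.

The step drawn here, read from left to right, is a 1,3-dipolar cycloaddition of a nitrile oxide to an alkyne.

Two bonds form in the drawing, C9-C7 and O4-C1. The drawn product has a ring of five atoms, running C1, O4, N3, C9, C7, with the ethoxy group still on C1 and the isopropyl group still on C9.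

At the saddle point the reacting atoms form a ring of five atoms. That saddle point and the minima on both sides were optimised at B3LYP-D3(BJ)/def2-SVP. Every other level here is a single point on those same geometries. Two things are open. How high is the barrier at each level on these structures? And how far does each number lie from the one at the geometry's own level?

Here the level is B3LYP-D3(BJ)/def2-SVP in the gas phase, energies are told in electronic energy and a barrier is measured from the separated molecules, save where something else is named. The saddle point stands at a 7.0 kcal/mol barrier in electronic energy above the separated molecules at B3LYP-D3(BJ)/def2-SVP in the gas phase. Going on to the next name, the step has a 12.9 kcal/mol barrier in electronic energy above the separated molecules at M06-2X/6-311+G(d,p)//B3LYP-D3(BJ)/def2-SVP in the gas phase. The last name in this set gives the step a 12.8 kcal/mol barrier in electronic energy above the separated molecules at ωB97M-V/def2-TZVP//B3LYP-D3(BJ)/def2-SVP in the gas phase.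

Now the product side: what lies between the two ends of the step at each level? The geometry's own level has a reaction energy that comes to -90.6 kcal/mol in electronic energy between the separate, relaxed molecules of the two sides at B3LYP-D3(BJ)/def2-SVP in the gas phase. Next in the same order stands a reaction energy that comes to -89.9 kcal/mol in electronic energy between the separate, relaxed molecules of the two sides at M06-2X/6-311+G(d,p)//B3LYP-D3(BJ)/def2-SVP in the gas phase. Last comes a reaction energy that comes to -94.0 kcal/mol in electronic energy between the separate, relaxed molecules of the two sides at ωB97M-V/def2-TZVP//B3LYP-D3(BJ)/def2-SVP in the gas phase.

Back to the barrier and the second question: how far does each single point lie from the geometry's own level? In electronic energy in the gas phase, the change from B3LYP-D3(BJ)/def2-SVP to M06-2X/6-311+G(d,p)//B3LYP-D3(BJ)/def2-SVP raises the barrier, counted from the separated molecules, by 5.9 kcal/mol. For the last name, in electronic energy in the gas phase, the change from B3LYP-D3(BJ)/def2-SVP to ωB97M-V/def2-TZVP//B3LYP-D3(BJ)/def2-SVP raises the barrier, counted from the separated molecules, by 5.8 kcal/mol.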